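The bonds at stake in `C[n:2]1[n:4][n:5][c:7](-c2ccccc2-c2ccc(Cl)cc2)[n:1]1>>C[N-:2][N+:1]#[C:7]c1ccccc1-c1ccc(Cl)cc1.[N:4]#[N:5]` are C7-N5 and N2-N4: both break, and no bond forms in their place. The reactant is a neutral molecule built on a five-membered ring of four nitrogens and one carbon. Going round that ring from the nitrogen that bears the methyl group, the atoms run N2, N4, N5, C7, N1, and N1 is bonded back to N2. The adjacent pair N4 and N5 stands between the two breaking bonds on one side, and C7, N1 and N2 stand between them on the other. The methyl group is the sole substituent on N2. C7 carries a benzene ring, and the ortho position of that ring holds a second benzene ring, with a chlorine para to the link between the two. N1, N4 and N5 carry no substituent. The ring is gone in the products. N4 and N5 leave as dinitrogen, a separate molecule in which a triple bond joins them. In the open chain that remains, C7 bears a triple bond to N1, N1 bears a formal positive charge, and N2 bears a formal negative charge. We have computed 35 reactions of this reaction's class ourselves and counted them into a card (a summary in numbers, counted over reactions of one class); as drawn, each of them is a loss of dinitrogen from a 2-substituted tetrazole to a nitrile imine; all of them start from a 2-methyl-5-phenyltetrazole with a group in the ortho position. A barrier counts from the minimum at the reactant end of the path; all energies are electronic, at ωB97M-V/def2-TZVP//B3LYP-D3(BJ)/def2-SVP in the gas phase. The card's barriers: median 50.4 kcal/mol; eight in ten from 49.3 kcal/mol to 51.1 kcal/mol. The card's test on itself: each member is left out in turn and given the median of the others; the mean absolute error is 0.6 kcal/mol, and 100% of the estimates lie within two kcal/mol. For this reaction, left out of the count, the card says 50.4 kcal/mol. This reaction's calculated barrier is 50.4 kcal/mol. This barrier lies inside the span in which eight of ten of the card's barriers lie. Estimate and calculation agree to the tenth, where the card's mean error is 0.6 kcal/mol. At the saddle point, eight of ten of the card's reactions show C7-N5 at 1.79 Å to 1.83 Å; estimate 1.81 Å, calculation 1.81 Å; eight of ten of the card's reactions show N2-N4 at 2.10 Å to 2.16 Å; estimate 2.13 Å, calculation 2.14 Å.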